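`Cl[c:6]1o[cH:3][cH:9][cH:2]1.O=C/[CH:1]=[CH:4]/Cl>>O=C[C@@H:1]1[C@H:3]2O[C@:6](Cl)([CH:2]=[CH:9]2)[C@H:4]1Cl`

`Cl[c:6]1o[cH:3][cH:9][cH:2]1.CO/[CH:4]=[CH:1]/C=O>>CO[C@H:4]1[C@@:6]2(Cl)O[C@H:3]([CH:9]=[CH:2]2)[C@@H:1]1C=O`

Each of the two reactions drawn here, read from left to right, is a Diels-Alder reaction.

The diene is the same molecule in both the chloro member and the methoxy member: a furan with chlorine on C6, the ring carbon next to the ring oxygen, and hydrogen on C2, C9 and C3, with C3 the other carbon bonded to that oxygen. Each dienophile has a carbon-carbon double bond C4-C1, and C1 carries a formyl group. Two bonds form in each reaction, C6-C4 and C3-C1, and no bond breaks. C4-C1 drops to a single bond, C6-C2 and C9-C3 drop to single bonds, and C2-C9 rises to a double bond. The one group that is changed stands on C4: chlorine in the chloro member, methoxy in the methoxy member. C4 is itself a reacting atom, one end of the new bond C6-C4, so the changed group sits directly on an atom that gains a bond. Each product is bicyclic: C6, C4, C1, C3, C9 and C2 make a six-membered carbon ring, and the ring oxygen bridges C3 and C6. Chlorine remains on C6, the formyl group on C1, and the chloro or methoxy group on C4.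

The two barriers have the same kind of zero: the separated molecules; two barriers that lie 1.0 kcal/mol or less apart count as too close to call; one set of geometries, from the gas phase, serves both media; the numbers compared are electronic energies at B3LYP-D3(BJ)/def2-SVP. Each member's transition state is the endo one; the exo paths are not compared here.

In the gas phase one finds a barrier of 16.9 kcal/mol for the chloro member and of 22.9 kcal/mol for the methoxy member; the gap is 6.0 kcal/mol, and the lower barrier is the chloro member's.

In a conductor-like polarizable continuum model of acetonitrile, the chloro member has a barrier of 16.7 kcal/mol and the methoxy member one of 24.1 kcal/mol; the gap is 7.4 kcal/mol, and the lower barrier is the chloro member's.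

Going from the gas phase to the conductor-like model of acetonitrile, the barrier of the chloro member moves by -0.2 kcal/mol, that of the methoxy member by +1.2 kcal/mol; the gap between the two, counted as the methoxy member's barrier less the chloro member's, changes from +6.0 kcal/mol to +7.4 kcal/mol, by 1.4 kcal/mol.

Taking the counted pairs of the class together, 3,459 pairs of 3,704 reactions, by size, the median move is 0.8 kcal/mol for a barrier and 0.4 kcal/mol for a gap, and eight gaps of ten move by 1.0 kcal/mol or less; of the 2,014 pairs whose gap is called in the gas phase, the order in the conductor-like model of acetonitrile is the same in 1,714, the reverse in 3 and too close to call in 297; the count takes in this pair too.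

With a further pair of the class in view, the estimate of the gap in the conductor-like model of acetonitrile is the gap in the gas phase, to within 1.0 kcal/mol in eight cases of ten; against a gap's 0.4 kcal/mol, a barrier's own median move is 0.8 kcal/mol: twice as much or more; these numbers are on the change of medium alone, not on how true the continuum model is.

The gap of this pair moves by 1.4 kcal/mol, which lies beyond the 1.0 kcal/mol that covers eight cases of ten; and the order stands: the lower barrier is the chloro member's in the gas phase and in the conductor-like model of acetonitrile.

How often such an estimate holds was counted on some computed cases of the class; for further cases it may hold less often.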